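`N#Cc1cccc(/[CH:2]=[CH:3]/[CH2:4][O:7][C:1](C(Cl)(Cl)Cl)=[NH:8])c1`

Ring of six atoms to keep in view: C1, O7, C4, C3, C2 and N8, all labelled in `N#Cc1cccc(/[CH:2]=[CH:3]/[CH2:4][O:7][C:1](C(Cl)(Cl)Cl)=[NH:8])c1>>N#Cc1cccc([C@H:2]([CH:3]=[CH2:4])[NH:8][C:1](C(Cl)(Cl)Cl)=[O:7])c1`. At the saddle point these six lie in a chair. The reactant is an allylic trichloroacetimidate. C1 is the imidate carbon: it carries a trichloromethyl group, a single bond to O7 and a double bond to N8, and N8 bears one hydrogen. O7 sits on C4, a methylene carbon, and C4 is joined to C3. C3 and C2 share a trans double bond, each with one hydrogen. C2 also carries the benzene ring, and that ring has a cyano group meta to C2. The ring reorganises like this: N8-C2 forms and O7-C4 breaks. C1-O7 rises to a double bond and N8-C1 drops to a single bond. C3-C2 drops to a single bond and C4-C3 rises to a double bond. The product is a trichloroacetamide: O7 is now the carbonyl oxygen on C1, N8 is the amide nitrogen, C2 is a stereocentre bearing N8, and C4 has become the methylene end of a vinyl group on C2.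

We have computed 39 reactions of this reaction's class ourselves and counted them into a card (the numbers of one class's reactions, counted together); as drawn, each of them is a [3,3]-sigmatropic rearrangement of an allylic imidate to an amide (the Overman type); all of them start from an allyl trifluoroacetimidate with an (E) aryl or hetaryl group, or a (Z) aryl or hetaryl group on the far end carbon of the allyl part, or an allyl trichloroacetimidate with an (E) aryl or hetaryl group on the far end carbon of the allyl part; the card takes, of each reaction, the path that passes through a chair-shaped saddle point. The level is ωB97M-V/def2-TZVP//B3LYP-D3(BJ)/def2-SVP in the gas phase, the energies are electronic, and a barrier counts from the minimum at the reactant end of the path. With 32.5 kcal/mol as their median, eight of ten of the card's barriers fall between 28.1 kcal/mol and 35.8 kcal/mol. The card checks itself: one member is left out and estimated by the median of the rest, and so each in turn; the mean miss is 3.2 kcal/mol, and for 10% of the members the estimate comes within two kcal/mol. The other members' median gives this reaction 32.3 kcal/mol. Computed, this reaction's barrier comes to 35.5 kcal/mol. Held against the range that eight in ten of the card's barriers fill, this barrier lies inside it. Estimate and calculation lie 3.2 kcal/mol apart, the estimate too low; on the mean the card errs by 3.2 kcal/mol, so this miss is about as large. At the saddle point, eight of ten of the card's reactions show N8-C2 at 2.23 Å to 2.30 Å; estimate 2.26 Å, calculation 2.23 Å; eight of ten of the card's reactions show O7-C4 at 2.05 Å to 2.11 Å; estimate 2.07 Å, calculation 2.04 Å.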